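Question: which molecules stand on the two sides of `O=[C:1]1[C@H:3]2[CH:10]=[C:9](C(F)(F)F)[C@@H:8]([O:7]1)[CH:5]=[C:4]2Br>>O=[C:1]=[O:7].FC(F)(F)[c:9]1[cH:10][cH:3][c:4](Br)[cH:5][cH:8]1`, and which bonds between labelled atoms change? In the reactant `O=[C:1]1[O:7][C@H:8]2[CH:5]=[C:4](Br)[C@@H:3]1[CH:10]=[C:9]2C(F)(F)F`, the bridgehead carbons C3 and C8 each carry one hydrogen; the carbonyl carbon C1 is attached to C3 and the ring oxygen O7 to C8; C4, next to C3, bears the bromine, and C9, next to C8, bears the trifluoromethyl group. As drawn, from left to right, this step is a retro-Diels-Alder loss of carbon dioxide from the bicyclic adduct of a 2-pyrone and an alkyne. Three bridges join C3 to C8 in the reactant: C1 with O7, C10 with C9, and C4 with C5, the last two each drawn as a carbon-carbon double bond. Two bonds break, C3-C1 and C8-O7. On the product side, no bond joins two atoms that were unbonded in the reactant. O7-C1 rises to a double bond, and C1, O7 and the carbonyl oxygen make up carbon dioxide, `O=C=O`. C3-C10, C3-C4, C9-C8 and C8-C5 gain double-bond character, and C10-C9 and C4-C5, drawn double in the reactant, become bonds of a benzene ring. That six-membered ring of C3, C4, C5, C8, C9 and C10 is the second product, `FC(F)(F)[c:9]1[cH:10][cH:3][c:4](Br)[cH:5][cH:8]1`, with bromine on C4 and the trifluoromethyl group on the opposite ring carbon C9. The geometries come from B3LYP-D3(BJ)/def2-SVP and stay the same at both levels; a reaction energy is the difference between the separate, relaxed molecules of the two sides; electronic energies in the gas phase are used throughout. The reaction energy of this step is -49.0 kcal/mol at B3LYP-D3(BJ)/def2-SVP, -54.5 kcal/mol at B3LYP-D3(BJ)/def2-TZVP; the shift is -5.5 kcal/mol. For this class (367 counted steps), the shift has its median at -5.2 kcal/mol; -6.1 kcal/mol to -4.8 kcal/mol holds eight of ten; this step, one of those counted, lies inside that span. On a further step of the class, the reaction energy at B3LYP-D3(BJ)/def2-TZVP is estimated as the one at B3LYP-D3(BJ)/def2-SVP less 5.2 kcal/mol, with a margin of 0.9 kcal/mol, that span's farthest reach from its median; the margin tells how well the one level can stand in for the other in this class, not how accurate either is. For this step the rule yields -49.0 kcal/mol less 5.2 kcal/mol, that is -54.2 kcal/mol, against -54.5 kcal/mol at B3LYP-D3(BJ)/def2-TZVP; 0.3 kcal/mol apart, inside the margin. With the geometries unchanged, a better level, ωB97M-V/def2-TZVP, gives this step a reaction energy of -45.8 kcal/mol.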